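`Cl[C:5]([CH:3]=[CH2:6])=[CH2:4].C/[N:2]=[CH:1]/c1ccncc1`

On the diene `Cl[C:5]([CH:3]=[CH2:6])=[CH2:4]`, chlorine sits on the inner carbon C5, next to the methylene end C4, while the other methylene end C6 is attached to the inner carbon C3, which bears hydrogen. On the imine partner, a methyl group sits on N2 and the varied group on C1, with the 4-pyridyl group in `C/[N:2]=[CH:1]/c1ccncc1`, ethyl in `CC/[CH:1]=[N:2]/C`, the 1,3-dioxolan-2-yl group in `C/[N:2]=[CH:1]/C1OCCO1` and cyclopropyl in `C/[N:2]=[CH:1]/C1CC1`. Each imine also carries one hydrogen on C1. The varied group thus stands directly on a reacting atom, and the rest of both reactants stays the same from member to member.

All four groups reach C1 through a carbon atom. Three of them are rings: the 4-pyridyl group is a six-membered ring with one nitrogen atom, the 1,3-dioxolan-2-yl group is a five-membered ring whose attached carbon bears two oxygen atoms, and cyclopropyl is a three-membered ring of carbon. Ethyl is an open chain, with its methylene carbon attached to C1. Two of the groups therefore contain atoms other than carbon and hydrogen, and two do not.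

Drawn for the 4-pyridyl member, the reaction is `Cl[C:5]([CH:3]=[CH2:6])=[CH2:4].C/[N:2]=[CH:1]/c1ccncc1>>C[N:2]1[CH2:4][C:5](Cl)=[CH:3][CH2:6][C@H:1]1c1ccncc1`. Two bonds form: C6-C1 and C4-N2. In the same step, C1-N2 drops to a single bond, C5-C4 drops to a single bond, C6-C3 drops to a single bond, and C3-C5 rises to a double bond. The product `C[N:2]1[CH2:4][C:5](Cl)=[CH:3][CH2:6][C@H:1]1c1ccncc1` is a six-membered ring in which N2 and C1 are neighbours, chlorine stays on C5, and the remaining double bond lies between C3 and C5. At the transition state of every member, the reacting atoms form a ring of six atoms.

From these drawings the forecaster reasoned that the diene would be the electron-richer partner. It reasoned that anything lowering the acceptor orbital of the imine should favour the addition. The forecaster expected that the 4-pyridyl group would give the lowest barrier, since the ring should conjugate with the imine and its nitrogen should pull electron density. The forecaster thought that the 1,3-dioxolan-2-yl group would come next, since its two oxygen atoms should pull electrons inductively and make C1 more electrophilic. The forecaster reasoned that ethyl would come third, since it should donate only weakly and should stay compact. The forecaster judged that cyclopropyl would give the highest barrier, since it should donate toward C1 and raise the acceptor orbital.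

For the energies that come next, unless something else is named, barriers are counted from the separated molecules and given in electronic energy, in the gas phase, at ωB97M-V/def2-TZVP//B3LYP-D3(BJ)/def2-SVP. The blind forecast that the barriers would rise in the order the 4-pyridyl member, the 1,3-dioxolan-2-yl member, the ethyl member and the cyclopropyl member does not hold: in rising order of the barrier in electronic energy above the separated molecules at ωB97M-V/def2-TZVP//B3LYP-D3(BJ)/def2-SVP in the gas phase: the 1,3-dioxolan-2-yl member, 20.8 kcal/mol; the 4-pyridyl member, 21.9 kcal/mol; the ethyl member, 24.1 kcal/mol, and the cyclopropyl member, 24.4 kcal/mol, about the same. The calculation finds a range of 3.6 kcal/mol between the lowest and the highest value of the barrier in electronic energy above the separated molecules at ωB97M-V/def2-TZVP//B3LYP-D3(BJ)/def2-SVP in the gas phase in the series.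

What of the reaction energies? In rising order of the reaction energy in electronic energy between the separate, relaxed molecules of the two sides at ωB97M-V/def2-TZVP//B3LYP-D3(BJ)/def2-SVP in the gas phase: the 1,3-dioxolan-2-yl member, -36.9 kcal/mol; the cyclopropyl member, -33.8 kcal/mol, and the ethyl member, -33.7 kcal/mol, and the 4-pyridyl member, -33.6 kcal/mol, about the same.

At the transition states the question moves to bonds and charges: by bond order is meant the Wiberg bond order in the IAO basis, by charge the IAO charge, at B3LYP-D3(BJ)/def2-SVP. Along the path, the transition state is early in all four members.

How far has each new bond come? Starting from the pyridine-bearing imine, C6-C1 has made 17% of its change in bond order at the transition state of the 4-pyridyl member, and C4-N2 has made 54% of its change in bond order. Put side by side, C4-N2 is further along than C6-C1 at the transition state of the 4-pyridyl member. Turning to the ethyl member, C6-C1 has made 24% of its change in bond order at the transition state of the ethyl member, and C4-N2 has made 50% of its change in bond order. For the same pair of bonds, at the transition state of the ethyl member, C4-N2 is further along than C6-C1. With two oxygen atoms in the group, C6-C1 has made 33% of its change in bond order at the transition state of the 1,3-dioxolan-2-yl member, and C4-N2 has made 43% of its change in bond order. In the three-membered ring case, C6-C1 has made 19% of its change in bond order at the transition state of the cyclopropyl member, and C4-N2 has made 56% of its change in bond order. Here again, C4-N2 is further along than C6-C1 at the transition state of the cyclopropyl member.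

What do the charges show at the two ends of the C4-N2 bond? In rising order of the charge on N2 at the transition state: the 1,3-dioxolan-2-yl member, -0.24 e; the ethyl member, -0.20 e; the 4-pyridyl member, -0.17 e, and the cyclopropyl member, -0.17 e, about the same. On the carbon end, the calculation has C4 with a charge of -0.17 e at the transition state of the 4-pyridyl member and C4 with a charge of -0.17 e at the transition state of the ethyl member. Beside these stand C4 with a charge of -0.19 e at the transition state of the 1,3-dioxolan-2-yl member and C4 with a charge of -0.16 e at the transition state of the cyclopropyl member.

The other new bond joins C6 to C1, and C6 comes in here. In rising order of the charge on C6 at the transition state: the cyclopropyl member, -0.36 e; the ethyl member, -0.33 e, and the 4-pyridyl member, -0.32 e, and the 1,3-dioxolan-2-yl member, -0.31 e, about the same.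

Now C1, the carbon that carries the varied group. In rising order of the charge on C1 at the transition state: the 1,3-dioxolan-2-yl member, -0.04 e, and the 4-pyridyl member, -0.03 e, about the same; the cyclopropyl member, 0.00 e, and the ethyl member, 0.00 e, about the same.

Does the charge on C1 go along with the barrier?

Among the four members, in every pair that differs in both, the lower barrier in electronic energy above the separated molecules at ωB97M-V/def2-TZVP//B3LYP-D3(BJ)/def2-SVP in the gas phase goes with the more negative charge on C1 at the transition state; in one further pair the barrier differs though that charge does not.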